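Which bonds change in `C[CH:7](C)[CH:8](N)[C:9](N)=O>>C[C:7](C)=[CH:8]N.N[CH:9]=O`, and what does its barrier come to in two kinds of calculation?

C9-H7 has to be made, and C7-H7 and C8-C9 have to be broken. The steps of one class all share one pattern of changing bonds between the same elements; in this step a carbon-hydrogen bond forms, a carbon-carbon bond breaks, a carbon-hydrogen bond breaks and a carbon-carbon single bond becomes a double bond; the members are steps that start from one molecule, taken from two public data sets and computed anew. For the class it counts which bonds change and which of them share an atom, nothing else in the molecule; no member has more than 10 non-hydrogen atoms.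

Let us take the drawing atom by atom. The reactant `C[CH:7](C)[CH:8](N)[C:9](N)=O` is one open chain, the amide of the amino acid valine. C9 is the amide carbon, with a double bond to oxygen and a single bond to an amino group. Its neighbour C8 carries a second amino group and one hydrogen, and it is bonded to C7. C7 is a tertiary carbon that holds two methyl groups and H7. H7 passes from C7 to C9, a carbon two bonds away. At the saddle point the reacting atoms H7, C7, C8 and C9 form a ring of four atoms. The one molecule comes apart into two. In `C[C:7](C)=[CH:8]N`, C8-C7 rises to a double bond, with the two methyl groups on C7 and the amino group and a hydrogen on C8. The other product, `N[CH:9]=O`, is formamide, and its C9 now bears the former H7 beside the oxygen and the amino group.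

On geometries from B3LYP-D3(BJ)/def2-SVP throughout: electronic energies in the gas phase, with barriers from the minimum at the reactant end of the path. Between B3LYP/def2-SVP and B3LYP-D3(BJ)/def2-SVP this step's barrier moves by -0.5 kcal/mol: from 90.0 kcal/mol to 89.5 kcal/mol. That move has a median of -0.2 kcal/mol in its class (309 steps computed alike) and runs from -0.6 kcal/mol to +0.3 kcal/mol in eight of ten: this step lies inside that span. In the median the class hardly moves, by -0.2 kcal/mol: what matters is the allowance; for a next step computed alike expect the barrier at B3LYP-D3(BJ)/def2-SVP within 0.5 kcal/mol of its barrier at B3LYP/def2-SVP plus the class's median: in the class itself that held for eight of ten or more of the steps. On this step itself the barrier at B3LYP/def2-SVP lies 0.5 kcal/mol from the one at B3LYP-D3(BJ)/def2-SVP; the median added brings it to 89.8 kcal/mol, 0.3 kcal/mol away: within the allowance. The 309 steps counted include this step.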